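`O=[N+]([O-])c1ccc([C:8]#[N+:2][CH2-:3])cc1.C1CC1[C:6]#[CH:7]>>O=[N+]([O-])c1ccc([C:8]2=[N:2][CH2:3][CH:7]=[C:6]2C2CC2)cc1`

`O=[N+]([O-])c1ccc([C:8]#[N+:2][CH2-:3])cc1.COC[C:6]#[CH:7]>>COC[C:6]1=[CH:7][CH2:3][N:2]=[C:8]1c1ccc([N+](=O)[O-])cc1`

As drawn, from left to right, either reaction is a 1,3-dipolar cycloaddition of a nitrile ylide to an alkyne.

The single change between the two structures is the group on C6: the cyclopropyl member carries a cyclopropyl ring there, and the methoxymethyl member carries a methoxymethyl group. Everything else in the two drawings is identical. The nitrile ylide is common to both members. In this molecule, C8 bears a benzene ring with a nitro group in the para position and is drawn with a triple bond to N2. N2 has a formal positive charge, and C3, the methylene carbon bonded to N2, has a formal negative charge. The other reactant in each member is a terminal alkyne, with C6 and C7 as its triple-bonded carbons and a hydrogen on C7.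

In both members, two bonds form, C8-C6 and C3-C7, and no bond breaks as drawn. C6-C7, a triple bond in the alkyne, is a double bond in the product, and C8-N2 likewise goes from triple to double. The changed group therefore sits directly on an atom that acquires a new bond. In the cyclopropyl member, a ring carbon of the group is bonded to C6. In the methoxymethyl member, a methylene carbon is bonded to C6, and the oxygen with its methyl group stands further off.

Each product is a five-membered ring containing one nitrogen. Its ring atoms, in order, are C8, N2, C3, C7 and C6. The nitrophenyl ring stays on C8, and the changed group stays on the neighbouring C6.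

The zero of both barriers is the separated molecules; no structure is optimised anew for either level: the geometries are those of B3LYP-D3(BJ)/def2-SVP; the barriers are told in electronic energy, in the gas phase; at 1.0 kcal/mol or less a gap counts as too close to call.

At B3LYP-D3(BJ)/def2-SVP the barrier is 5.1 kcal/mol for the cyclopropyl member and 2.0 kcal/mol for the methoxymethyl member, a gap of 3.1 kcal/mol with the methoxymethyl member as the lower.

At B3LYP-D3(BJ)/def2-TZVP one finds a barrier of 6.6 kcal/mol for the cyclopropyl member and of 4.8 kcal/mol for the methoxymethyl member: the methoxymethyl member has the lower one, by 1.8 kcal/mol.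

Set against B3LYP-D3(BJ)/def2-SVP, B3LYP-D3(BJ)/def2-TZVP moves the cyclopropyl member's barrier by +1.5 kcal/mol and the methoxymethyl member's by +2.8 kcal/mol; the gap between the two, counted as the methoxymethyl member's barrier less the cyclopropyl member's, changes from -3.1 kcal/mol to -1.8 kcal/mol, by 1.3 kcal/mol.

With 136 pairs of 153 reactions of this class counted, the sizes of the moves have these medians: 1.6 kcal/mol for a barrier, 0.3 kcal/mol for a gap; for eight of ten gaps the move is 0.6 kcal/mol or less; of the 99 pairs whose gap is called at B3LYP-D3(BJ)/def2-SVP, the order is kept at B3LYP-D3(BJ)/def2-TZVP by 87, turned round by none and too close to call for 12; the count holds this pair too.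

Should a further pair of this class come up, the gap at B3LYP-D3(BJ)/def2-SVP stands for the gap at B3LYP-D3(BJ)/def2-TZVP, give or take 0.6 kcal/mol in eight cases of ten; the barriers themselves move at least twice as far: 1.6 kcal/mol in the median against 0.3 kcal/mol; the 0.6 kcal/mol comes from the spread of the gaps' moves and holds nothing of the error of either level.

This pair's gap moves by 1.3 kcal/mol, beyond the 0.6 kcal/mol that eight of ten keep; the order of the two holds, with the methoxymethyl member the lower at B3LYP-D3(BJ)/def2-SVP as at B3LYP-D3(BJ)/def2-TZVP.

How often such an estimate holds was counted on some computed cases of the class; for further cases it may hold less often.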